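How far can one get with this step from the drawn structures alone, and how close does that estimate come to the calculation?

Start with what the forecaster could see, and what it could not. It had the structures, the bonds that change, the level, the medium and the question; it saw no number of the calculation. You have the same drawing in front of you: `CC(=O)[C@H]1[C@H](N(C)C)[C@@H:1]2[CH:7]=[CH:8][C@H:6]1[C:9](=O)[O:5]2>>O=[C:9]=[O:5].CC(=O)[C@H]1[C@H](N(C)C)[CH:1]=[CH:7][CH:8]=[CH:6]1`.

The step drawn here, read from left to right, is a retro-Diels-Alder loss of carbon dioxide from the bicyclic adduct of a 2-pyrone and an alkene.

Read the labels slowly, one atom at a time. C1 carries the ring oxygen O5, and its neighbour in the ring bears the dimethylamino group. C6 carries the carbonyl carbon C9, and its neighbour in the ring bears the acetyl group. C7 and C8 are joined by a double bond and link C1 to C6. The lactone bridge runs from C6 through C9 and O5 back to C1. On the product side C9 and O5 have left as carbon dioxide, and a six-membered ring remains with both substituents on it. Two bonds break, C6-C9 and C1-O5. In the same step C7-C1 and C6-C8 rise to double bonds, C8-C7 drops to a single bond, and O5-C9 rises to a double bond.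

What can a reader with only this drawing make of it? The forecaster reasoned that the loss of a very stable small molecule should keep the transition state from looking very product-like. It concluded that the transition state would be central overall. The forecaster expected both breaking bonds to be clearly stretched at the saddle point, since the reorganization of six electrons should be under way by then. For the height of the barrier, it assumed that lactones bridged like this one would lose carbon dioxide on moderate heating. It expected the dimethylamino group next to C1 to bring the barrier down somewhat. The forecaster thought that the bicyclic skeleton would help as well.

Now take the calculation item by item, beginning with the carbon-carbon bond. The optimised structures have C6-C9 measuring 1.52 Å at the reactant end of the path and C6-C9 measuring 1.80 Å at the transition state. The forecast of 2.20 Å for C6-C9 came out 0.40 Å too long.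

Turn next to the carbon-oxygen bond. Here the path has C1-O5 measuring 1.45 Å at the reactant end of the path and C1-O5 measuring 2.21 Å at the transition state. For this bond, the forecast of 2.15 Å for C1-O5 came out 0.06 Å too short, which counts as a hit.

Lengths are one measure of a bond, and the bond order is a second. Before we use it, a word on terms: by bond order is meant the Wiberg bond order in the IAO basis, by charge the IAO charge, at B3LYP-D3(BJ)/def2-SVP. The transition state carries a C6-C9 bond order of 0.58 at the transition state and a C1-O5 bond order of 0.25. The ring bonds take part in the same event: the ring has a C6-C8 bond order of 1.28, a C7-C1 bond order of 1.45 and a C8-C7 bond order of 1.44. The carbon dioxide unit has an O5-C9 bond order of 1.54.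

Charges are best read in pairs, each atom at both points of the path. The pair for the oxygen is O5 with a charge of -0.33 e at the reactant end of the path and O5 with a charge of -0.43 e at the transition state. The pair for the carbon it departs from is C1 with a charge of 0.07 e at the reactant end of the path and C1 with a charge of 0.05 e at the transition state.

How far has each breaking bond come? C6-C9 stands at 38% of its change in bond order, and C1-O5 stands at 72% of its change in bond order. The two breaking bonds have made 55% of their change in bond order on average. The blind forecast that the transition state would be central holds: the saddle point is central. Along the path the bonds change in one stage, and along the path C1-O5 changes before C6-C9.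

One question remains, the height of the climb. Before any energy, one convention: unless something else is named, an energy here is a free energy (low modes after Grimme, 1 atm) at ωB97M-V/def2-TZVP on geometries from B3LYP-D3(BJ)/def2-SVP in the gas phase, and a barrier is counted from the reactant at its lowest located minimum. Across the whole step the balance is a -16.9 kcal/mol reaction energy in free energy (low modes after Grimme, 1 atm) between the separate, relaxed molecules of the two sides at ωB97M-V/def2-TZVP//B3LYP-D3(BJ)/def2-SVP in the gas phase. The climb to the saddle point is a barrier in free energy (low modes after Grimme, 1 atm) above the reactant at its lowest located minimum at ωB97M-V/def2-TZVP//B3LYP-D3(BJ)/def2-SVP in the gas phase that comes to 36.5 kcal/mol. The blind forecast of 27.0 kcal/mol for the barrier in free energy (low modes after Grimme, 1 atm) above the reactant at its lowest located minimum at ωB97M-V/def2-TZVP//B3LYP-D3(BJ)/def2-SVP in the gas phase came out 9.5 kcal/mol too low.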